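I have the reactant `CN(C)C(=O)CC#N` before me. The forecaster thought first of a cramped ring of reacting atoms. It reasoned that the nitrogen lone pair would have to reach the cyano carbon while the nitrogen was still partly bound to the carbonyl carbon. It reasoned that overlap in such a ring would be poor. The forecaster argued that the amide's stabilisation would be given up at the transition state. The forecaster judged the products to be less stable than the amide. From these points it expected a high barrier.

Next, the look of the transition state. The forecaster reasoned that an energy-consuming step with this much reorganisation would have a transition state like the products. It expected a late saddle point, with the breaking bonds long.

Then the two lengths. The forecaster thought that the bond from the methylene carbon to the cyano carbon would have to stretch a good deal before the cyano carbon could take its new partner. It expected the bond from nitrogen to the carbonyl carbon to be stretched as well. The forecaster reasoned that this second bond would be somewhat the shorter of the two, because nitrogen would leave the carbonyl carbon later.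

Now I read the structures myself. The labelled reaction is `C[N:4](C)[C:1](=[O:9])[CH2:5][C:8]#N>>[O:9]=[C:1]=[CH2:5].C[N:4](C)[C:8]#N`. N4 carries two methyl groups and is bonded to C1. C1 carries O9 and the methylene carbon C5. C5 carries the cyano carbon C8. In the products, N4-C8 is a new bond. C5-C8 breaks. N4-C1 breaks. C5-C1 rises to a double bond. One product is `[CH2:5]=[C:1]=[O:9]`, the other `C[N:4](C)[C:8]#N`. At the transition state the reacting atoms N4, C1, C5 and C8 form a ring of four atoms.

The saddle point and the energies are the RGD1 data set's: electronic energies at B3LYP-D3/TZVP in the gas phase, each side as the set optimised it, each molecule on its own. The set assigned the saddle point to this reaction with a trained classifier and reports no path followed from it at a DFT level. Bond orders (Wiberg, IAO basis) and IAO charges are ours, at B3LYP-D3(BJ)/def2-SVP on the set's geometries.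

I take the geometry bond by bond. The new bond comes out as N4-C8 at 1.50 Å at the transition state. The carbon-carbon bond that breaks appears as C5-C8 at 1.96 Å. On that distance, the forecast of 2.05 Å for C5-C8 is 0.09 Å longer than the calculated value and counts as a hit. The amide bond is next, and the optimised saddle point has N4-C1 at 1.67 Å. The forecast of 1.95 Å for N4-C1 is 0.28 Å longer than the calculated value.

Now the bond orders, to put the two breaking bonds side by side. The bond order of C5-C8 at the transition state, 0.44, is smaller than that of N4-C1, 0.66. The new bond shows an N4-C8 bond order of 0.84 at the transition state. The ketene part shows a C5-C1 bond order of 1.25 and a C1-O9 bond order of 1.86.

How much of its change has each bond made? N4-C8 has made 69% of its change in bond order. C5-C8 has made 58% of its change in bond order, and N4-C1 has made 45% of its change in bond order. I also want one figure for all three: the three forming and breaking bonds have made 58% of their change in bond order on average. The spread among them is expressed as a synchronicity of 0.89 at the transition state. As to where the saddle point sits between the two sides, the blind forecast that the transition state would be late does not hold: the saddle point is central.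

Energies are what remains. For the balance between the two sides the calculation finds a reaction energy that comes to 39.4 kcal/mol. For the way back there is a reverse barrier of 40.1 kcal/mol above the separate products. The forward climb comes out as a barrier of 79.5 kcal/mol above the reactant. Against that height, the blind forecast of 58.0 kcal/mol for the barrier lies 21.5 kcal/mol under the calculated value.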